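`C[Si](C)(C)[C:5](=[CH:6]/[CH:7]=[CH2:10])/[CH:3]=[CH:8]\[CH3:9]`

What sits on and next to the reacting atoms? C9 is a methyl carbon at one end of an open chain of seven carbons, and C10 is a methylene carbon at the other end. The two end carbons bear hydrogens alone. Midway along the chain, C5 carries a trimethylsilyl group in place of a hydrogen, while C3, C6, C7 and C8 each carry one hydrogen. The step as drawn is `C[Si](C)(C)[C:5](=[CH:6]/[CH:7]=[CH2:10])/[CH:3]=[CH:8]\[CH3:9]>>C[Si](C)(C)[C:5](/[CH:6]=[CH:7]\[CH3:10])=[CH:3]/[CH:8]=[CH2:9]`.

The step drawn here, read from left to right, is a [1,7]-sigmatropic hydrogen shift.

How are the bonds of the chain arranged in the reactant? Three double bonds, C7-C10, C5-C6 and C3-C8, alternate with three single bonds, C6-C7, C3-C5 and C8-C9. As drawn, the chain runs cis across C5-C6 and cis across C3-C8.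

Which bonds to hydrogen change? H9 is one of the three hydrogens on C9. The H9-C9 bond breaks, and the H9-C10 bond forms.

What happens along the carbon chain? C9-C8 rises to a double bond, C3-C5 rises to a double bond, and C6-C7 rises to a double bond. C8-C3 drops to a single bond, C5-C6 drops to a single bond, and C7-C10 drops to a single bond. All six changes belong to the same step as the two changes at H9.

What is new in the product? C10 now bears three hydrogens, the former H9 among them, as the new methyl end, and C9 bears two as the new methylene end. C5 keeps its trimethylsilyl group and now has its double bond to C3. Stripped of its labels, the product has the same structure as the reactant.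

Counted from the reactant at its lowest located minimum; in this class one molecule passes through the saddle point; all at B3LYP-D3(BJ)/def2-SVP in the gas phase, the geometries and harmonic frequencies too. The energy that vibrations keep at absolute zero, the zero-point energy, differs between starting point and saddle point: that difference is added. 22.0 kcal/mol in electronic energy, 19.8 kcal/mol with zero-point energy: a correction of -2.2 kcal/mol. 333 reactions counted for the class: a median correction of -2.6 kcal/mol, four in five between -3.0 kcal/mol and -2.2 kcal/mol. What to try on a further reaction of the class: take off 2.6 kcal/mol, allow a margin of 0.4 kcal/mol; at least four cases in five stayed inside that. What the median correction gives here, 19.4 kcal/mol, misses the computed 19.8 kcal/mol by 0.4 kcal/mol: inside the margin.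

How often such an estimate holds was counted on some computed cases of the class; for further cases it may hold less often.

B3LYP-D3(BJ)/def2-SVP puts this step's electronic barrier too low: on the same geometries ωB97M-V/def2-TZVP gives 29.7 kcal/mol.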